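`c1ccc([C@H:6]2[N:2]=[CH:7][CH2:9]2)nc1`

A pyridyl group sits on C6, joined through the ring carbon next to the pyridine nitrogen, and it is the one substituent on the reacting atoms of `[CH:7]1=[N:2][C@H:6](c2ccccn2)[CH2:9]1`. C6 also carries one hydrogen and is bonded to N2 and C9. These four different neighbours make C6 the one stereocentre of the molecule. The four-membered ring runs from C6 to N2, on to C7, on to C9 and back to C6. It holds one double bond, between N2 and C7, and C7 bears one hydrogen. C9 is a methylene group, bonded to C7 and C6, and it carries two hydrogens. The pyridyl group therefore stands on the saturated ring carbon bonded to N2, and C9 lies next to it in the ring.

The whole change is `c1ccc([C@H:6]2[N:2]=[CH:7][CH2:9]2)nc1>>c1ccc(/[CH:6]=[N:2]/[CH:7]=[CH2:9])nc1`. C9-C6 breaks, and the ring opens to a chain. In the same step, N2-C6 rises to a double bond, C9-C7 rises to a double bond, and C7-N2 drops to a single bond. Nothing is added or removed, so reactant and product are isomers.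

The product is `[CH2:9]=[CH:7]/[N:2]=[CH:6]/c1ccccn1`, an open chain that runs C6, N2, C7, C9. The pyridyl group stays on C6, which keeps its hydrogen and is now a flat doubly bonded carbon with no stereocentre there, and the new double bond at C6 is drawn in the (E) form. N2 stands inside the chain, between the two carbons C6 and C7. C7 keeps its one hydrogen, and C9 is now the methylene end of the chain, with its two hydrogens and no substituent. The pyridine ring stands at the opposite end of the chain, as drawn in the reactant, with its own ring bonds unchanged.

A card of this reaction's class is counted over 46 reactions that we have computed ourselves, each with a path that joins its two ends; each is, as drawn, a four-electron ring opening of a 1-azetine; all of them are computed here along the path that forms the new carbon-nitrogen double bond in the (E) form, and start from a 1-azetine with a group at position 4, the saturated carbon on nitrogen. Energies are electronic energies at ωB97M-V/def2-TZVP//B3LYP-D3(BJ)/def2-SVP in the gas phase; a barrier counts from the minimum at the reactant end of the path. The card's barriers have a median of 30.6 kcal/mol; eight of ten lie between 26.7 kcal/mol and 34.4 kcal/mol. With each member left out in turn, the median of the others misses its barrier by 2.3 kcal/mol on the mean and comes within two kcal/mol for 59% of them. This reaction's own estimate, made without it, is 30.6 kcal/mol. The calculation gives a barrier of 31.5 kcal/mol. This barrier lies inside the span in which eight of ten of the card's barriers lie. The estimate came out 0.9 kcal/mol too low, a miss smaller than the card's mean error of 2.3 kcal/mol. At the saddle point, for C9-C6 eight of ten of the card's reactions have 2.06 Å to 2.11 Å, the card estimates 2.09 Å, and the calculation gives 2.09 Å. By how far its bonds have changed, this is a central transition state.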